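A: Take the groups on the reacting atoms in `COc1cccc(-c2ccc(-[c:7]3[n:8][s:9][c:3](=O)[o:4]3)o2)c1>>COc1cccc(-c2ccc([C:7]#[N+:8][S-:9])o2)c1.O=[C:3]=[O:4]`. C7 carries the furan ring, and the furan in turn carries the methoxyphenyl group. C3 carries the exocyclic carbonyl oxygen.

B: And the ring that holds them?

A: The ring at the end of the chain has five atoms. Going round it, we meet C7, N8, S9, C3 and O4.

B: Which bonds have to go?

A: C7-O4 and S9-C3 break. C3-O4 rises to a double bond in the carbon dioxide on the right, and C7-N8 rises to a triple bond. S9 stays on N8, and the drawing gives S9 a negative and N8 a positive formal charge. As drawn, from left to right, this step is a loss of carbon dioxide from a 1,3,4-oxathiazol-2-one to a nitrile sulfide.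

B: Where was the geometry found?

A: The saddle point and the minima on both sides were optimised at B3LYP-D3(BJ)/def2-SVP. Every other level is a single point on those geometries.

B: Then two questions are open. How high is the barrier, and what does each other level do to it?

A: Barriers are counted from the reactant at its lowest located minimum; unless something else is named they are given in electronic energy, in the gas phase, at B3LYP-D3(BJ)/def2-SVP. Start with the basis set: going from B3LYP-D3(BJ)/def2-SVP to B3LYP-D3(BJ)/def2-TZVP//B3LYP-D3(BJ)/def2-SVP, in electronic energy in the gas phase, moves the barrier, counted from the reactant at its lowest located minimum, by 0.7 kcal/mol, which counts as about the same.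

B: And the next level?

A: Going from B3LYP-D3(BJ)/def2-SVP to M06-2X/6-311+G(d,p)//B3LYP-D3(BJ)/def2-SVP, in electronic energy in the gas phase, raises the barrier, counted from the reactant at its lowest located minimum, by 4.7 kcal/mol.

B: Two levels remain.

A: Going from B3LYP-D3(BJ)/def2-SVP to PBE0-D3(BJ)/def2-TZVP//B3LYP-D3(BJ)/def2-SVP, in electronic energy in the gas phase, raises the barrier, counted from the reactant at its lowest located minimum, by 6.9 kcal/mol. For the last one, going from B3LYP-D3(BJ)/def2-SVP to ωB97M-V/def2-TZVP//B3LYP-D3(BJ)/def2-SVP, in electronic energy in the gas phase, raises the barrier, counted from the reactant at its lowest located minimum, by 7.8 kcal/mol.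

B: Now the barriers themselves, in that same order.

A: With the saddle point and the minima on both sides kept as optimised at B3LYP-D3(BJ)/def2-SVP, the barrier in electronic energy above the reactant at its lowest located minimum in the gas phase comes to 34.9 kcal/mol at B3LYP-D3(BJ)/def2-SVP, 34.2 kcal/mol at B3LYP-D3(BJ)/def2-TZVP, 39.6 kcal/mol at M06-2X/6-311+G(d,p), 41.8 kcal/mol at PBE0-D3(BJ)/def2-TZVP and 42.7 kcal/mol at ωB97M-V/def2-TZVP.

B: What about the two sides of the equation, each molecule on its own?

A: For the nitrile sulfide and carbon dioxide against the reactant, the calculation finds a reaction energy of 13.3 kcal/mol in electronic energy between the separate, relaxed molecules of the two sides at B3LYP-D3(BJ)/def2-SVP in the gas phase. Beside it stands a reaction energy of 11.1 kcal/mol in electronic energy between the separate, relaxed molecules of the two sides at B3LYP-D3(BJ)/def2-TZVP//B3LYP-D3(BJ)/def2-SVP in the gas phase. Next comes a reaction energy of 15.2 kcal/mol in electronic energy between the separate, relaxed molecules of the two sides at M06-2X/6-311+G(d,p)//B3LYP-D3(BJ)/def2-SVP in the gas phase. Then there is a reaction energy of 20.6 kcal/mol in electronic energy between the separate, relaxed molecules of the two sides at PBE0-D3(BJ)/def2-TZVP//B3LYP-D3(BJ)/def2-SVP in the gas phase. The remaining level has a reaction energy of 21.9 kcal/mol in electronic energy between the separate, relaxed molecules of the two sides at ωB97M-V/def2-TZVP//B3LYP-D3(BJ)/def2-SVP in the gas phase.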